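`c1csc([C:8]#[N+:6][O-:1])c1.C[C:2](F)=[CH2:3]`

The ring in which the bonds change holds five atoms, C8, N6, O1, C3 and C2, and the reaction as drawn shows where each of them comes from: `c1csc([C:8]#[N+:6][O-:1])c1.C[C:2](F)=[CH2:3]>>C[C@@:2]1(F)[C:8](c2cccs2)=[N:6][O:1][CH2:3]1`. The step drawn here, read from left to right, is a 1,3-dipolar cycloaddition of a nitrile oxide to an alkene. The nitrile oxide brings three of these atoms, C8, N6 and O1, with a positive formal charge on N6 and a negative one on O1; the alkene brings C2 and C3. C8 carries the thiophene ring, C2 carries a fluorine atom and a methyl group, and C3 is a methylene end. Two bonds form, C8-C2 and O1-C3. C2-C3 drops to a single bond, and C8-N6, drawn triple in the reactant, is drawn double in the product.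

This step has one saddle point, yet the barrier of that saddle point can be quoted as several numbers. How high is it in bare electronic energy? Where does it stand once zero-point energy, enthalpy and free energy take the place of the bare electronic energy? What do the treatment of the low modes and the standard state do to the free-energy value?

For the energies below, the level is ωB97M-V/def2-TZVP//B3LYP-D3(BJ)/def2-SVP in the gas phase, the energies are given in electronic energy and a barrier is counted from the separated molecules, unless something else is named. Starting from the bare electronic energy, the calculation gives the step an 18.0 kcal/mol barrier in electronic energy above the separated molecules at ωB97M-V/def2-TZVP//B3LYP-D3(BJ)/def2-SVP in the gas phase. Zero-point energy is the energy of vibration that a molecule keeps even in its lowest vibrational state. Including that term yields an 18.6 kcal/mol barrier in electronic energy with zero-point energy above the separated molecules at ωB97M-V/def2-TZVP//B3LYP-D3(BJ)/def2-SVP in the gas phase. At B3LYP-D3(BJ)/def2-SVP in the gas phase, electronic energy with zero-point energy in place of electronic energy moves the barrier, counted from the separated molecules, by 0.6 kcal/mol: the two values count as about the same. Enthalpy comes next, with an 18.1 kcal/mol barrier in enthalpy above the separated molecules at ωB97M-V/def2-TZVP//B3LYP-D3(BJ)/def2-SVP in the gas phase. At B3LYP-D3(BJ)/def2-SVP in the gas phase, enthalpy in place of electronic energy moves the barrier, counted from the separated molecules, by 0.1 kcal/mol: the two values count as about the same.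

The step in free energy carries a 31.3 kcal/mol barrier in free energy (harmonic, 1 atm) above the separated molecules at ωB97M-V/def2-TZVP//B3LYP-D3(BJ)/def2-SVP in the gas phase. At B3LYP-D3(BJ)/def2-SVP in the gas phase, free energy (harmonic, 1 atm) in place of electronic energy raises the barrier, counted from the separated molecules, by 13.3 kcal/mol. A second treatment of the low modes brings a 31.9 kcal/mol barrier in free energy (low modes after Grimme, 1 atm) above the separated molecules at ωB97M-V/def2-TZVP//B3LYP-D3(BJ)/def2-SVP in the gas phase. At B3LYP-D3(BJ)/def2-SVP in the gas phase, free energy (low modes after Grimme, 1 atm) in place of electronic energy raises the barrier, counted from the separated molecules, by 13.9 kcal/mol. Changing the standard state of the harmonic free energy gives a 29.4 kcal/mol barrier in free energy (harmonic, 1 M) above the separated molecules at ωB97M-V/def2-TZVP//B3LYP-D3(BJ)/def2-SVP in the gas phase. At B3LYP-D3(BJ)/def2-SVP in the gas phase, free energy (harmonic, 1 M) in place of electronic energy raises the barrier, counted from the separated molecules, by 11.4 kcal/mol. The same change with the low modes after Grimme gives a 30.0 kcal/mol barrier in free energy (low modes after Grimme, 1 M) above the separated molecules at ωB97M-V/def2-TZVP//B3LYP-D3(BJ)/def2-SVP in the gas phase. At B3LYP-D3(BJ)/def2-SVP in the gas phase, free energy (low modes after Grimme, 1 M) in place of electronic energy raises the barrier, counted from the separated molecules, by 12.0 kcal/mol.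

The ring closure has a reaction energy of -41.7 kcal/mol in electronic energy between the minima at the two ends of the path at ωB97M-V/def2-TZVP//B3LYP-D3(BJ)/def2-SVP in the gas phase. The same closure has a reaction energy of -32.3 kcal/mol in electronic energy between the minima at the two ends of the path at B3LYP-D3(BJ)/def2-SVP in the gas phase.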